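What does it cost to hand a methyl carbon from chlorine to oxygen? Take the reaction as drawn: `[O-:7][c:4]1c(sc(-c2sc3cc(ccc3n2)OC)n1)C.[CH3:9][Cl:6]>>n1c(-c2nc3ccc(cc3s2)OC)sc(C)[c:4]1[O:7][CH3:9].[Cl-:6]`. What happens here is an SN2 attack on an alkyl halide by an aryloxide.

Read the structures with me. On the left, O7 carries the negative charge and is bonded to C4, a carbon of a five-membered ring that holds one nitrogen and one sulfur. What are the neighbours of C4? One is the ring nitrogen; the other is a ring carbon bearing a methyl group. The ring carbon between nitrogen and sulfur carries a fused two-ring group with a methoxy group on it. In the chloromethane, C9 bears three hydrogens and Cl6.

Which bonds have to change? O7-C9 forms and C9-Cl6 breaks: one new bond, one lost, both at C9. That leaves you with some open questions. How far from C9 do O7 and Cl6 stand at the saddle point? How do those three atoms line up? Which partner gives up charge? And how high is the climb?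

Take the distances. In the chloromethane you find C9-Cl6 at 1.81 Å at the reactant end of the path. The saddle point shows lengths of 2.00 Å for O7-C9 and 2.24 Å for C9-Cl6 at the saddle, next to O7-C9 measuring 1.45 Å at the path's end. And the line-up of the three atoms? The optimised structure has an angle O7-C9-Cl6 of 176° in the transition state.

Now to bond orders: the charges and the Wiberg bond orders were computed with GFN2-xTB. The two bonds at C9 carry an O7-C9 bond order of 0.36 in the transition state and a C9-Cl6 bond order of 0.53. What about C4-O7, the link from the ring to the oxygen? The calculation yields a C4-O7 bond order of 1.33.

Which partner gives, and which receives? The substrate has given up charge at the transition state, and the chloromethane has taken up charge at the transition state.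

Now for the cost. The origin of geometries and energies is OrbMol v2 (a neural network potential). Throughout, gas-phase free energy (low modes treated after Grimme, at 298 K and 1 atm) is meant, measured from the separate molecules, unless noted. For this step you get a 15.4 kcal/mol barrier. And where does the step finish? On the product side stands a reaction energy of -3.5 kcal/mol, between the separate, relaxed molecules of both sides. The path was traced from one starting conformer. The potential mimics ωB97M-V/def2-TZVPD.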